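The two reactants, `C[C:6](=O)[CH2:9]O[C:2](=O)[NH2:3]` and `O=[C:2](O[CH2:9][CH:6]=O)[NH2:3]`, share one skeleton: a carbamate whose oxygen carries the methylene carbon C9, which in turn is bonded to the carbonyl carbon C6. The amino nitrogen N3 sits on the carbamate carbon C2. The drawn products are `O=[C:2]1O[CH2:9]1` in both cases, with `C[C:6](=O)[NH2:3]` from the methyl member and `O=[CH:6][NH2:3]` from the hydrogen member. Four bonds must change. C9-C2 forms and closes a ring of three atoms, and the bond between N3 and C6 forms. C9-C6 breaks, and C2-N3 breaks. The four reacting atoms make a ring of four at the saddle point. The one group that varies, methyl or hydrogen, stands directly on C6, an atom that takes part in one forming and one breaking bond.

The forecaster reasoned that a methyl group on a carbonyl carbon pushes electron density toward it and would make it a poorer target for the incoming nitrogen. It reasoned that bending this carbon toward a tetrahedral shape should cost extra with methyl in place of hydrogen. The forecaster thought that any benefit of the methyl group to the amide product would do little for the saddle point. The hydrogen member was therefore expected to have the advantage, by a gap of the size that the forecaster thought typical for nucleophilic addition to an aldehyde against a methyl ketone.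

For the energies, the level is B3LYP-D3/TZVP in the gas phase and the energies are given in electronic energy, unless something else is named; a barrier is counted from the reactant as the data set optimised it on its own. The energies are the RGD1 data set's own, at B3LYP-D3/TZVP; the set assigned each saddle point to its reaction with a trained classifier and reports no path followed from any of them at a DFT level; bond orders and charges are ours, at B3LYP-D3(BJ)/def2-SVP on the data set's geometries. The calculation gives the effect of the change directly: the barrier in electronic energy at B3LYP-D3/TZVP in the gas phase (above the reactant as the data set optimised it on its own) of the methyl member lies 1.7 kcal/mol above that of the hydrogen member. On which member has the advantage: the blind forecast that the hydrogen member would have the lower barrier holds: the barrier in electronic energy at B3LYP-D3/TZVP in the gas phase (above the reactant as the data set optimised it on its own) for the hydrogen member, 85.2 kcal/mol, is lower than that for the methyl member, 86.9 kcal/mol. On the size of the gap: the blind forecast of 4.0 kcal/mol for the gap by which the hydrogen member would lie below the other, both barriers taken in electronic energy at B3LYP-D3/TZVP in the gas phase (above the reactant as the data set optimised it on its own), came out 2.3 kcal/mol too large.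

The saddle points are described by bond orders and charges: bond orders are Wiberg bond orders in the IAO basis and charges are IAO charges, at B3LYP-D3(BJ)/def2-SVP on the data set's geometries. The varied group stands on C6. The bonds of this atom come up next. For the new bond to nitrogen the calculation gives that the share of its change in bond order that N3-C6 has made at the transition state of the hydrogen member, 62%, and the share of its change in bond order that C6-N3 has made at the transition state of the methyl member, 61%, are about the same. For the bond that C6 gives up, the share of its change in bond order that C9-C6 has made at the transition state of the hydrogen member, 72%, and that at the transition state of the methyl member, 72%, are about the same. The two bonds at C2 are next: the share of its change in bond order that C9-C2 has made at the transition state of the hydrogen member, 44%, and that at the transition state of the methyl member, 42%, are about the same, and the share of its change in bond order that C2-N3 has made at the transition state of the hydrogen member, 38%, and that at the transition state of the methyl member, 36%, are about the same. Within the methyl member, C9-C6 is further along than C9-C2 at the transition state of the methyl member, and at the transition state of the methyl member, C2-N3 is less advanced than C6-N3. Within the hydrogen member, C9-C6 is further along than C9-C2 at the transition state of the hydrogen member, and at the transition state of the hydrogen member, C2-N3 is less advanced than N3-C6. On the position of the saddle point between the two sides, the transition state is central in both members.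

The charges on the reacting atoms are taken in the same way, with C6 as the atom that bears the group: the charge on C6 at the transition state of the hydrogen member, 0.29 e, is more negative than that at the transition state of the methyl member, 0.43 e. On its two neighbours in the ring of four, the charge on N3 at the transition state of the hydrogen member, -0.32 e, and that at the transition state of the methyl member, -0.32 e, are about the same, and the charge on C9 at the transition state of the hydrogen member, -0.27 e, and that at the transition state of the methyl member, -0.29 e, are about the same. On the carbamate carbon, the charge on C2 at the transition state of the hydrogen member, 0.56 e, and that at the transition state of the methyl member, 0.57 e, are about the same. For the energy of the whole step the calculation gives that the reaction energy in electronic energy at B3LYP-D3/TZVP in the gas phase (between the molecules of the two sides, each as the data set optimised it on its own) for the methyl member, 39.5 kcal/mol, is higher than that for the hydrogen member, 36.7 kcal/mol.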